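Question: for the rearrangement `[H]/[N:2]=[CH:7]/[O:6][CH:1]1[CH2:9][CH2:5]1>>[NH:2]([CH:7]=[O:6])[CH2:9][CH:1]=[CH2:5]`, how high is the barrier, and how much does that number move when the level of theory is changed on the same set of optimised structures?

Two bonds have to break and one has to form. N2-C9 forms. O6-C1 breaks, and C9-C5 breaks, which opens the three-membered carbon ring made of C1, C9 and C5. The remaining changes can be read from the drawn structures. C1-C5 rises to a double bond and becomes the terminal alkene of the product. C7-O6 rises to a double bond and becomes the carbonyl group. N2-C7 drops to a single bond, and the hydrogen on N2 stays where it is. The reactant `[H]/[N:2]=[CH:7]/[O:6][CH:1]1[CH2:9][CH2:5]1` thus turns into `[CH2:5]=[CH:1][CH2:9][NH:2][CH:7]=[O:6]` in one step, and at the saddle point the reacting atoms form a ring of six atoms: N2, C7, O6, C1, C5 and C9.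

The saddle point and the minima on both sides of it were optimised at B3LYP-D3(BJ)/def2-SVP in the gas phase; every other level is a single point on those structures. What does each level give for the climb, and what for the energy of reaction? How large is each shift against the level of the geometries?

On the convention for the energies, barriers are counted from the minimum at the reactant end of the path; unless something else is named they are given in electronic energy, in the gas phase, at B3LYP-D3(BJ)/def2-SVP. For the climb out of the reactant minimum, the calculation finds that on the geometries optimised at B3LYP-D3(BJ)/def2-SVP, the saddle point's and those of the minima on both sides, the barrier in electronic energy above the minimum at the reactant end of the path in the gas phase comes to 54.4 kcal/mol at B3LYP/def2-SVP, 62.0 kcal/mol at M06-2X/def2-TZVP, 58.7 kcal/mol at ωB97M-V/def2-TZVP and 53.3 kcal/mol at B3LYP-D3(BJ)/def2-SVP.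

Next the reaction energies, in the same order of levels. The calculation gives a reaction energy of -23.1 kcal/mol in electronic energy between the minima at the two ends of the path at B3LYP/def2-SVP//B3LYP-D3(BJ)/def2-SVP in the gas phase. With the next functional it gives a reaction energy of -17.6 kcal/mol in electronic energy between the minima at the two ends of the path at M06-2X/def2-TZVP//B3LYP-D3(BJ)/def2-SVP in the gas phase. The third single point gives a reaction energy of -20.0 kcal/mol in electronic energy between the minima at the two ends of the path at ωB97M-V/def2-TZVP//B3LYP-D3(BJ)/def2-SVP in the gas phase. The geometries' own level gives a reaction energy of -23.8 kcal/mol in electronic energy between the minima at the two ends of the path at B3LYP-D3(BJ)/def2-SVP in the gas phase.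

Now the shifts of the barrier against the geometries' own level. According to the calculation, going from B3LYP-D3(BJ)/def2-SVP to B3LYP/def2-SVP//B3LYP-D3(BJ)/def2-SVP, in electronic energy in the gas phase, raises the barrier, counted from the minimum at the reactant end of the path, by 1.1 kcal/mol. For the next functional, going from B3LYP-D3(BJ)/def2-SVP to M06-2X/def2-TZVP//B3LYP-D3(BJ)/def2-SVP, in electronic energy in the gas phase, raises the barrier, counted from the minimum at the reactant end of the path, by 8.7 kcal/mol. For the third, going from B3LYP-D3(BJ)/def2-SVP to ωB97M-V/def2-TZVP//B3LYP-D3(BJ)/def2-SVP, in electronic energy in the gas phase, raises the barrier, counted from the minimum at the reactant end of the path, by 5.4 kcal/mol.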